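The bonds to be made and broken can be read from `CC(=O)[N-:5][N+:7](C)=[CH2:6].N#C[CH:2]=[CH2:1]>>CC(=O)[N:5]1[N:7](C)[CH2:6][CH2:1][C@@H:2]1C#N`. As drawn, from left to right, this step is a 1,3-dipolar cycloaddition of an azomethine imine to an alkene. Two bonds form, C6-C1 and N5-C2. C6-N7 drops to a single bond, and C1-C2 drops to a single bond. One molecule, `[CH2:6]=[N+:7](C)[N-:5]C(C)=O`, offers a chain of three reacting atoms: N5, N7 and C6. N5 carries the negative formal charge and an acetyl group. N7, the middle atom, carries the positive formal charge and a methyl group; it is joined to N5 by a single bond and to C6 by a double bond. C6 is a methylene end with two hydrogens. The other molecule, `[CH2:1]=[CH:2]C#N`, is an alkene with a cyano group. C1 is its methylene end, with two hydrogens, and C2 bears one hydrogen and the cyano group. The product, `CC(=O)[N:5]1[C@@H:2](C#N)[CH2:1][CH2:6][N:7]1C`, has a new five-membered ring made of N5, N7, C6, C1 and C2, and it carries no formal charges. N5 now bears C2, and C2 is a stereocentre as drawn. The transition state of this step has the exo shape, with the cyano group as its reference group. B3LYP-D3(BJ)/def2-SVP for energies, geometries and harmonic frequencies alike, ideal gases at 298.15 K and 1 atm each; in this class two molecules meet at the saddle point, and barriers count from the separated molecules. From electronic to Gibbs free energy a barrier adds three changes: zero-point energy, thermal enthalpy, and entropy times minus the temperature. This step has an electronic barrier of 2.9 kcal/mol; in free energy it stands at 16.9 kcal/mol: a correction of +14.0 kcal/mol. At the saddle point the two partners travel and tumble as one body; the free motion that is lost shows in the entropy term, +13.2 kcal/mol by itself. Counted over 101 of the class's steps, the correction has a median of +14.6 kcal/mol; the middle four fifths reach from +13.8 kcal/mol to +15.4 kcal/mol; the step told here lies inside that range. With 14.6 kcal/mol added, the electronic barrier met the barrier in free energy within 0.8 kcal/mol in at least four of five counted steps; the same serves for a further step of the class. This step's own sum, 17.5 kcal/mol, misses the computed 16.9 kcal/mol by 0.6 kcal/mol: inside the margin.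

How often such an estimate holds was counted on some computed cases of the class; for further cases it may hold less often.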